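Which bonds have to be made and broken, atom by atom, in `c1c[c:6]2[c:3]([cH:2][cH:7]1)[CH2:4][C@H:9]2C1CC1>>c1c/[c:6](=[CH:9]\C2CC2)[c:3](=[CH2:4])[cH:2][cH:7]1`? The step drawn here, read from left to right, is an electrocyclic ring opening of a cyclobutene. C4-C9 breaks. Every other change lies along a bond that is already there, and no bond forms between atoms that were apart. C4-C3 rises to a double bond, and C6-C9 rises to a double bond. C6-C3 drops to a single bond. C3-C2 drops to a single bond, and C7-C2 rises to a double bond.

What are you looking at in the reactant? You have a benzene ring fused along one edge to a four-membered ring. The fusion carbons are C3 and C6, and the four-membered ring closes through C4 and C9, with C4 on C3 and C9 on C6. What sits on these atoms? C4 is a methylene carbon with two hydrogens and no further group. C9 bears one hydrogen and a cyclopropyl group, and it is the one stereocentre of the reactant, drawn with a defined configuration. C3 and C6 bear no hydrogen. C2 stands next to C3 on the benzene ring, C7 stands next to C2, and each bears one hydrogen. The bonds of the cyclopropyl group stand outside the list of changes.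

And what is new in the product? The four-membered ring has opened, and the six-membered ring now carries two exocyclic double bonds on adjacent carbons: C4 is a methylene end, and C9 is an alkene carbon with its hydrogen and its cyclopropyl group.

The geometries come from B3LYP-D3(BJ)/def2-SVP; the barriers, electronic energies in the gas phase, count from the reactant at its lowest located minimum. 36.8 kcal/mol at B3LYP/def2-SVP, 37.3 kcal/mol at B3LYP-D3(BJ)/def2-SVP: this step's barrier moves by +0.5 kcal/mol between the two. Its class, 208 steps computed alike, has a median of -0.7 kcal/mol for that change, with eight of ten from -1.0 kcal/mol to +0.1 kcal/mol: this step lies over the upper end of that span. The barrier at B3LYP/def2-SVP with the class's median added came within 0.8 kcal/mol of the barrier at B3LYP-D3(BJ)/def2-SVP in eight of ten or more of these steps: allow for as much on a next step of the class. This step's own sum, 36.1 kcal/mol, misses its barrier at B3LYP-D3(BJ)/def2-SVP by 1.2 kcal/mol: more than the allowance.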